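Student: What happens to the atoms of this ring compound when its carbonyl oxide closes, and what can I carry over to another step of the same class?

Tutor: Begin with the drawing, and with the groups on the reacting atoms: `CC(=O)C1CC[C:5](=[O+:1][O-:8])CC1>>CC(=O)C1CC[C:5]2(CC1)[O:1][O:8]2`. As drawn, from left to right, this step is a closure of a carbonyl oxide to a dioxirane. On the left, the reactant is a six-membered carbon ring with an acetyl group on one ring carbon and the carbonyl oxide on C5, the ring carbon across from it. Two ring methylene groups flank C5, and its third partner is O1, held by a double bond. O1 bears the formal positive charge and is joined to O8, a terminal oxygen with the formal negative charge. On the right, the product is a spiro compound: C5 belongs both to the six-membered carbon ring and to a three-membered ring made of C5, O1 and O8. The one new bond is C5-O8, which closes the small ring. The C5-O1 double bond drops to a single bond. No bond breaks outright in the drawing. The product carries no formal charges, and O1 and O8 each have two single bonds.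

By reaction energy is meant the difference between the reactant and the product, each at its lowest located minimum; one set of geometries, optimised at B3LYP-D3(BJ)/def2-SVP, serves both levels; electronic energies in the gas phase are used throughout. For this step the calculation gives a reaction energy of -26.8 kcal/mol at M06-2X/def2-TZVP and of -25.5 kcal/mol at ωB97M-V/def2-TZVP; the shift is +1.3 kcal/mol. Within the class, over 32 counted steps, the shift has its median at +1.3 kcal/mol; +1.0 kcal/mol to +1.4 kcal/mol holds eight of ten; among those counted, this step lies inside that span. For a further step of this class, add 1.3 kcal/mol to its reaction energy at M06-2X/def2-TZVP to estimate the one at ωB97M-V/def2-TZVP; 0.3 kcal/mol is the margin, that span's farthest reach from its median; such a margin covers the move from one level to the other and says nothing of the error left at the second. On this step -26.8 kcal/mol plus 1.3 kcal/mol gives -25.5 kcal/mol, which is the value computed at ωB97M-V/def2-TZVP to the tenth; if the 1.3 kcal/mol is left out, the gap comes to 1.3 kcal/mol.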